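Read the groups on the reacting atoms in this reaction with me: `COC[N+:6](=[CH2:9])[CH-:8][C:2]1=[C:3]([CH3:5])CCC1>>COC[N:6]([CH3:9])/[CH:8]=[C:2]1/CCC[C:3]1=[CH2:5]`. As drawn, from left to right, this step is a [1,6] shift of hydrogen from a methyl group, cis to the dipole on the far carbon of the vinyl group, to the methylene end of a vinyl azomethine ylide, giving an N-methyl-1-aminodiene. Where is H5 in the reactant? It is on C5, one of the three hydrogens of the methyl group on C3. What do you see at the other end? N6 carries the formal positive charge and a methoxymethyl group, and C9, a methylene end, is double-bonded to it. C8 carries the formal negative charge and one hydrogen, and it joins N6 to C2. C2 and C3 are the double-bonded pair of a five-membered carbon ring, completed by three methylene groups. Which bonds must change? H5-C5 breaks and H5-C9 forms. N6-C9 drops to a single bond, and C3-C2 drops to a single bond. C5-C3 rises to a double bond, and C2-C8 rises to a double bond. What is new in the product, `[CH2:5]=[C:3]1CCC/[C:2]1=[CH:8]/[N:6]([CH3:9])COC`? It is neutral, C9 is now a methyl group on N6, and C5 is an exocyclic methylene group on C3, while C8, with its one hydrogen, is double-bonded to the ring atom C2. In this class one molecule passes through the saddle point; its barriers here are measured from the reactant at its lowest located minimum, at B3LYP-D3(BJ)/def2-SVP, gas phase, on that level's own geometries and harmonic frequencies. Vibrations keep half a quantum each even at absolute zero: the zero-point energy; its change on the way to the saddle point goes into the barrier. In electronic energy the barrier is 4.9 kcal/mol, with zero-point energy 3.1 kcal/mol: this step's correction comes to -1.8 kcal/mol. The class is counted over 127 steps: their median correction is -1.6 kcal/mol, and four in five of them fall between -2.1 kcal/mol and -1.2 kcal/mol; the step told here lies inside that range. A margin of 0.5 kcal/mol around the electronic barrier less 1.6 kcal/mol took in at least four in five of these steps: keep it for a further step. Applied here the rule yields 3.3 kcal/mol, the calculation 3.1 kcal/mol; that leaves 0.2 kcal/mol, which is inside the margin.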